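The structures of `C/[C:8]([CH3:6])=[CH:9]/[CH:3]=[N:7]/C(F)(F)F>>C[C:8](=[CH2:6])/[CH:9]=[CH:3]\[NH:7]C(F)(F)F` already show what surrounds the reacting atoms. A trifluoromethyl group sits on N7, and C3, the neighbour of N7, carries one hydrogen. C8 carries two methyl groups, and C6 is the carbon of the one that gives H6 to N7. C9 stands between C8 and C3, so the chain C6, C8, C9, C3, N7 joins the carbon that loses H6 to the nitrogen that receives it. As drawn, H6-C6 breaks and H6-N7 forms. Along the chain, C6-C8 rises to a double bond, C8-C9 drops to a single bond, C9-C3 rises to a double bond and C3-N7 drops to a single bond.

As drawn, from left to right, this step is a [1,5] sigmatropic shift of hydrogen from a methyl group, cis to the imine carbon and facing the lone pair of nitrogen, to the nitrogen of a 1-azadiene, giving a dienamine.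

The forecaster reasoned that no intermediate was possible during the shift of H6, and it concluded that the path would run in a single stage. The forecaster thought that turning an imine into an enamine would be uphill. It argued that the trifluoromethyl group on N7 would weaken H6-N7 and make matters worse. It reasoned that such an uphill step would put the transition state late, and it expected H6 to stand closer to N7 than to C6 there. The forecaster concluded that H6-C6 would change before H6-N7. The forecaster judged that the strength of H6-C6 would make the barrier costly. It reasoned that nitrogen as the acceptor would lower the barrier somewhat, but it thought the trifluoromethyl group would counteract that gain.

Unless something else is named, an energy here is an electronic energy at B3LYP-D3(BJ)/def2-SVP in the gas phase, and a barrier is counted from the minimum at the reactant end of the path. For the bonds, the bond orders are of Wiberg's kind, in the IAO basis and the charges are IAO charges.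

Consider H6 between C6 and N7: 27% into the stretch of the path in which the bonds change, the electronic energy at B3LYP-D3(BJ)/def2-SVP in the gas phase stands at 18.1 kcal/mol above the minimum at the reactant end of the path; H6-N7 is 1.62 Å long (bond order 0.15), H6-C6 is 1.15 Å long (0.75).

Where on the path does the transition state lie? The transition state lies at 45% of the stretch of the path in which the bonds change. The blind forecast that the transition state would be late does not hold: judged by how far the bond changes have come at the transition state, 53% on average (under 40% early, over 60% late), the transition state is central; the per cent of the stretch says where it lies on the way, which is another measure.

How high does the path reach there? The calculation gives a 30.0 kcal/mol barrier in electronic energy above the minimum at the reactant end of the path at ωB97M-V/def2-TZVP//B3LYP-D3(BJ)/def2-SVP in the gas phase. The path's own profile carries a 26.7 kcal/mol barrier in electronic energy above the minimum at the reactant end of the path at B3LYP-D3(BJ)/def2-SVP in the gas phase. The blind forecast of 33.0 kcal/mol for the barrier in electronic energy above the minimum at the reactant end of the path at B3LYP-D3(BJ)/def2-SVP in the gas phase was 6.3 kcal/mol too high.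

Do H6-C6 and H6-N7 change together or one after the other? H6-C6 is half changed at 43% of the stretch of the path in which the bonds change, and H6-N7 is half changed at 45% of that stretch. At the transition state, H6-C6 and H6-N7 are about equally far along. The blind forecast that H6-C6 would change before H6-N7 along the path stays open: the calculation does not settle it.

As to the course of the profile, the forecast that the path would run in one stage holds: the path runs in one stage.

Now H6-N7 and H6-C6 once more: 97% into the stretch of the path in which the bonds change, the electronic energy at B3LYP-D3(BJ)/def2-SVP in the gas phase stands at 11.3 kcal/mol above the minimum at the reactant end of the path; H6-N7 is 1.02 Å long (bond order 0.82), H6-C6 is 1.94 Å long (0.05).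

At 97% of that stretch the path is not yet at its end: the energy there lies 7.6 kcal/mol above the minimum at the product end of the path. The step has a 3.7 kcal/mol reaction energy in electronic energy between the minima at the two ends of the path at B3LYP-D3(BJ)/def2-SVP in the gas phase.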